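Question: for the fragmentation of `N[C:4](O)(O)[C:6](O)(O)[OH:1]` into `O=C(O)O` and `NC(O)O`, how high is the barrier, and what does the transition state look like?

The forecaster thought of a four-centre fragmentation on seeing the structures, with the hydrogen H1 passed from O1 to the neighbouring carbon C4 through a tight ring. The forecaster reasoned that such a ring should normally carry a high barrier, because the hydrogen would have to turn a tight corner with poor orbital overlap. It reasoned further that several features should soften this. The forecaster judged the carbon-carbon bond to be weak already, since C6 carries three hydroxyl groups, and it expected the new carbonyl bond to O1 to pay for the cleavage at once. The forecaster argued that the amino group and the two hydroxyl groups on C4 would stabilise any positive character arising there. The forecaster assumed that the reaction would release a good deal of energy, and it expected this pull to bring the barrier below that of a bare four-centre shift. For the geometry, the forecaster pictured the hydrogen roughly midway in transit, with the oxygen-hydrogen bond stretched and the carbon-hydrogen bond still long. The forecaster concluded that the transition state would be central.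

Now the answer from the calculation, beginning with the labelled reaction `N[C:4](O)(O)[C:6](O)(O)[OH:1]>>O[C:6](O)=[O:1].N[CH:4](O)O`. As drawn, C4-H1 forms, O1-H1 breaks and C6-C4 breaks, and the reacting atoms O1, H1, C4 and C6 make a ring of four atoms at the saddle point. As for the course of the path, the path has a single stage.

The geometry comes next, bond by bond. The hydrogen starts on oxygen, with O1-H1 at 0.97 Å at the reactant end of the path. The optimised saddle point has O1-H1 at 1.23 Å at the transition state. On this distance, the forecast of 1.20 Å for O1-H1 was 0.03 Å too short, which counts as a hit. The contact of the same hydrogen to carbon stands with C4-H1 at 1.53 Å. The forecast of 1.45 Å for C4-H1 was 0.08 Å too short, which counts as a hit. The carbon-carbon bond goes from C6-C4 at 1.56 Å at the reactant end of the path to C6-C4 at 2.17 Å at the transition state. The saddle point carries a single imaginary frequency of 2098i cm-1.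

How far have the bonds come? A convention is needed here: the charges are IAO charges and the bond orders are of Wiberg's kind, in the IAO basis, at B3LYP-D3(BJ)/def2-SVP. For the arriving hydrogen, C4-H1 stands at 28% of its change in bond order at the transition state. For the bond it leaves, O1-H1 stands at 58% of its change in bond order. For the carbon skeleton, C6-C4 stands at 69% of its change in bond order. Across the set, the three forming and breaking bonds have made 52% of their change in bond order on average. Concerning the place of the saddle point along the path: the blind forecast that the transition state would be central holds: the transition state is central.

The energies remain, and their convention is this: energies are given in electronic energy at ωB97M-V/def2-TZVP//B3LYP-D3(BJ)/def2-SVP in the gas phase, unless something else is named, and a barrier is counted from the minimum at the reactant end of the path. Between the two end points the calculation finds a -7.4 kcal/mol reaction energy in electronic energy between the minima at the two ends of the path at ωB97M-V/def2-TZVP//B3LYP-D3(BJ)/def2-SVP in the gas phase. The geometry level itself yields a barrier of 80.2 kcal/mol in electronic energy above the minimum at the reactant end of the path at B3LYP-D3(BJ)/def2-SVP in the gas phase. A second functional on the same structures returns a barrier of 85.7 kcal/mol in electronic energy above the minimum at the reactant end of the path at M06-2X/def2-TZVP//B3LYP-D3(BJ)/def2-SVP in the gas phase. The reference value is a barrier of 84.6 kcal/mol in electronic energy above the minimum at the reactant end of the path at ωB97M-V/def2-TZVP//B3LYP-D3(BJ)/def2-SVP in the gas phase. As to the height of the climb, the blind forecast of 42.0 kcal/mol for the barrier in electronic energy above the minimum at the reactant end of the path at ωB97M-V/def2-TZVP//B3LYP-D3(BJ)/def2-SVP in the gas phase was 42.6 kcal/mol too low.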